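The forecaster had before it only the two drawn structures, the list of bonds that change, and the level and medium of the calculation; no energy, no geometry and no bond order was available to it. The reactant is `C[c:2]1[c:1](O)[n:5]o[c:8]1N`, a five-membered ring that holds one oxygen and the nitrogen N5, with a hydroxyl group on C1, a methyl group on C2 and an amino group on C8. The product is `C[C:2]1=[C:1](O)[N:5]2O[C:8]21N`. Between the two, C8-N5 forms and nothing breaks. The ring oxygen stays bonded to both N5 and C8, so the new bond closes a three-membered ring, and this ring shares the C8-N5 edge with a four-membered ring made of C1, C2, C8 and N5.

The forecaster reasoned that the reactant ring would give up its cyclic stabilization while a pair of small fused rings had to be built. It reasoned that the substituents would offer no easier route. On both counts the step should cost a great deal of energy, and the barrier was expected to stand above those of ordinary pericyclic steps. The forecaster inferred that such a costly step should have a late transition state. The new bond was expected to be past the midpoint between its separation in the reactant and its length in the product.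

Geometry and electron distribution come first. At the saddle point the reacting atoms C8 and N5 form a ring of three atoms with the bridging oxygen, and the calculation gives C8-N5 at 1.79 Å at the transition state, against C8-N5 at 1.48 Å at the product end of the path. The vibrational analysis of this point gives a single imaginary frequency of 533i cm-1, and the path runs in one stage. For the quantities taken from the electron density, charges are IAO charges and bond orders are Wiberg bond orders in the IAO basis, at B3LYP-D3(BJ)/def2-SVP. The calculation gives a bond order of 0.43 for C8-N5 at the transition state, and C8-N5 stands at 45% of its change in bond order. In the remainder of the ring it gives a bond order of 0.96 for C8-C2, a bond order of 1.58 for C1-C2 and a bond order of 1.09 for C1-N5. The two atoms that join carry 0.31 e on C8 at the reactant end of the path and -0.24 e on N5. At the saddle point the calculation finds 0.47 e on C8 at the transition state and -0.35 e on N5.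

The question of cost remains, and for it a convention is needed: what follows is electronic energy at ωB97M-V/def2-TZVP on geometries from B3LYP-D3(BJ)/def2-SVP in the gas phase wherever nothing else is named, with each barrier counted from the minimum at the reactant end of the path. The calculation gives a barrier of 72.8 kcal/mol in electronic energy above the minimum at the reactant end of the path at ωB97M-V/def2-TZVP//B3LYP-D3(BJ)/def2-SVP in the gas phase. For the step as a whole it gives a reaction energy of 64.7 kcal/mol in electronic energy between the minima at the two ends of the path at ωB97M-V/def2-TZVP//B3LYP-D3(BJ)/def2-SVP in the gas phase.

The verdicts can be taken item by item. On the distance, the blind forecast of 1.80 Å for C8-N5 at the transition state came out 0.01 Å too long, which counts as a hit. On the place of the saddle point along the path, the blind forecast that the transition state would be late does not hold: this is a central transition state. On the energy, the blind forecast of 70.0 kcal/mol for the barrier in electronic energy above the minimum at the reactant end of the path at ωB97M-V/def2-TZVP//B3LYP-D3(BJ)/def2-SVP in the gas phase came out 2.8 kcal/mol too low.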